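`CC(C)[O-:1].C[C:8]1(C)C[O:9]1`

On seeing the structures, the forecaster thought of a bimolecular substitution at a saturated carbon in which an alkoxide oxygen opens a three-membered cyclic ether and the ring oxygen leaves. The drawn molecules show where this happens. O1 carries the negative charge of the secondary alkoxide. C8 is the ring carbon that bears two methyl groups, and its ring neighbour is a methylene carbon. O1-C8 forms and C8-O9 breaks, and the negative charge ends on O9.

The forecaster reasoned that attack at the carbon with two methyl groups is the disfavoured choice when no acid is at hand. The barrier should therefore lie above that of an ordinary opening at the methylene carbon. The forecaster argued that both reacting centres are branched, so that the approach of the nucleophile would be difficult. The new bond was expected to be long and weak at the saddle point, while the ring bond would already have to be stretched beyond its normal length to make room. The forecaster pictured a somewhat cationic carbon supported by its two methyl groups, which it thought would make such a geometry affordable. The forecaster concluded that the transition state would lie toward the product side. As for the medium, the forecaster judged that its screening of the charge would favour neither end of the path.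

Now the calculation, beginning with names: partner A is `CC(C)[O-:1]`, which bears O1, and partner B is `C[C:8]1(C)C[O:9]1`, which bears C8 and O9. Geometry comes before energy. In the ring as optimised, the bond to be broken starts with a C8-O9 distance of 1.45 Å at the reactant end of the path, and the saddle point shows a C8-O9 distance of 1.88 Å at the transition state. The forecast of 2.10 Å for C8-O9 is 0.22 Å longer than the calculated value. The approaching oxygen is found with an O1-C8 distance of 2.32 Å, against an O1-C8 distance of 1.45 Å at the product end of the path. On this distance, the blind forecast of 2.00 Å for O1-C8 at the transition state is 0.32 Å shorter than the calculated value. The three reacting atoms make an angle O1-C8-O9 of 145° at the transition state.

How far has each bond come at that point? One definition is needed: by bond order is meant the Wiberg bond order in the IAO basis, by charge the IAO charge, at B3LYP-D3(BJ)/ma-def2-SVP (with p functions on hydrogen). The optimised saddle point has C8-O9 with a bond order of 0.50 at the transition state and O1-C8 with a bond order of 0.19. In terms of progress, C8-O9 has covered 47% of the way to its product bond order, and O1-C8 has covered 21% of the way to its product bond order. Over both bonds, the two forming and breaking bonds have made 34% of their change in bond order on average. As to the place of the saddle point on the path, the blind forecast that the transition state would be late does not hold: the transition state is early.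

The charges tell where the electrons go. The nucleophile begins as O1 with a charge of -1.01 e at the reactant end of the path and reaches the saddle point as O1 with a charge of -0.86 e at the transition state. The leaving oxygen begins as O9 with a charge of -0.49 e at the reactant end of the path and is then O9 with a charge of -0.74 e at the transition state. Between the molecules, partner A has given up 0.19 e of charge at the transition state.

What remains is the height of the saddle point. The convention for energies is this: unless something else is named, an energy here is an electronic energy at ωB97M-V/def2-TZVP on geometries from B3LYP-D3(BJ)/ma-def2-SVP (with p functions on hydrogen) in a conductor-like polarizable continuum model of methanol, and a barrier is counted from the complex of the two partners; the geometries were optimised in that medium too. Split into its parts, the 0.1 kcal/mol of electronic energy to distort partner A, the 20.9 kcal/mol of electronic energy to distort partner B and the electronic interaction energy of -5.7 kcal/mol between them add up to the barrier of 15.3 kcal/mol in electronic energy above the separated molecules at B3LYP-D3(BJ)/ma-def2-SVP (with p functions on hydrogen) in a conductor-like polarizable continuum model of methanol. The reaction itself comes out with a reaction energy of -20.1 kcal/mol in electronic energy between the minima at the two ends of the path at ωB97M-V/def2-TZVP//B3LYP-D3(BJ)/ma-def2-SVP (with p functions on hydrogen) in a conductor-like polarizable continuum model of methanol. From the complex, the calculation finds a barrier of 20.5 kcal/mol in electronic energy above the complex of the two partners at ωB97M-V/def2-TZVP//B3LYP-D3(BJ)/ma-def2-SVP (with p functions on hydrogen) in a conductor-like polarizable continuum model of methanol. The blind forecast of 23.0 kcal/mol for the barrier in electronic energy above the complex of the two partners at ωB97M-V/def2-TZVP//B3LYP-D3(BJ)/ma-def2-SVP (with p functions on hydrogen) in a conductor-like polarizable continuum model of methanol lies 2.5 kcal/mol over the calculated value.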